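Start with nothing beyond the drawing: `C[C:2](C)([C:8]#[CH:9])[O:1][S@@:4](=O)c1cccc([N+](=O)[O-])c1>>C[C:2](C)=[C:8]=[CH:9][S:4](=O)(c1cccc([N+](=O)[O-])c1)=[O:1]`. C2 carries two methyl groups and the alkyne carbon C8, and it is joined through O1 to S4. S4 bears a second oxygen and a benzene ring with a nitro group. C8 is triple-bonded to C9, the terminal carbon with its one hydrogen. On the right-hand side C9 is bonded to S4 and C2 is doubly bonded to C8, so C9-S4 forms and C2-O1 breaks. As drawn, C8-C2 rises to a double bond, O1-S4 rises to a double bond, and C9-C8 goes from triple to double.

The step drawn here, read from left to right, is a [2,3] rearrangement of a propargyl sulfinate to an allenyl sulfone.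

What does the drawing leave open? Do the bonds change in one go, or does the path pause on the way? Which of the two moves first? Before any answer, the yardstick: charges are IAO charges and bond orders are Wiberg bond orders in the IAO basis, at B3LYP-D3(BJ)/def2-SVP.

Take the shape of the path. Along the path the bonds change in one stage. As for the sequence, along the path C2-O1 changes before C9-S4.

How stretched are the two bonds at the saddle point? The reacting atoms C2, O1, S4, C9 and C8 form a ring of five atoms there, with lengths of 2.42 Å for C9-S4 and 1.97 Å for C2-O1 at the transition state. Those distances need reference points from the two ends of the path. The bond C2-O1 starts from a C2-O1 distance of 1.46 Å at the reactant end of the path, and C9-S4 ends at a C9-S4 distance of 1.81 Å at the product end of the path.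

How far has each bond come on the scale of bond order? C9-S4 has covered 33% of the way to its product bond order at the transition state, and C2-O1 has covered 57% of the way to its product bond order. Where does that leave the saddle point between the two ends? The transition state is central, with a synchronicity of 0.73 at the transition state. What motion carries the atoms across? The optimised structure has a single imaginary frequency of 310i cm-1, and of the stretching of the two forming and breaking bonds in the imaginary mode, C2-O1 makes up 64%.

Does charge pile up on the atoms that part company? O1 holds -0.57 e on O1 at the reactant end of the path and -0.75 e on O1 at the transition state. Its old partner shows 0.23 e on C2 at the reactant end of the path and 0.21 e on C2 at the transition state. And what of the sulfur? S4 carries 1.25 e on S4 at the reactant end of the path and 1.46 e on S4 at the transition state.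

Now the cost of the crossing. Unless something else is named, barriers are counted from the minimum at the reactant end of the path and given in electronic energy, in the gas phase, at ωB97M-V/def2-TZVP//B3LYP-D3(BJ)/def2-SVP. The calculation gives a barrier that comes to 30.5 kcal/mol in electronic energy above the minimum at the reactant end of the path at ωB97M-V/def2-TZVP//B3LYP-D3(BJ)/def2-SVP in the gas phase. How much does that figure depend on the method chosen? The barrier in electronic energy above the minimum at the reactant end of the path in the gas phase, always with the saddle point and the minima on both sides as optimised at B3LYP-D3(BJ)/def2-SVP, comes to 29.6 kcal/mol at B3LYP-D3(BJ)/def2-SVP, 23.1 kcal/mol at B3LYP-D3(BJ)/def2-TZVP, 24.2 kcal/mol at PBE0-D3(BJ)/def2-TZVP, 35.4 kcal/mol at ωB97X-D/def2-SVP and 30.5 kcal/mol at ωB97M-V/def2-TZVP. Does a polar continuum move it? The barrier, counted from the reactant at its lowest located minimum, falls by 1.7 kcal/mol on the way from the gas phase into the SMD (solvation model based on density) continuum model of acetonitrile, at B3LYP-D3(BJ)/def2-SVP, in electronic energy.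

And where does the step end? The path closes with a reaction energy that comes to -12.9 kcal/mol in electronic energy between the minima at the two ends of the path at ωB97M-V/def2-TZVP//B3LYP-D3(BJ)/def2-SVP in the gas phase.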